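The forecaster saw only the structures, the bonds that change, the level and the medium; it saw no number of the calculation.

The reaction, with its reacting atoms labelled, is `C1[C@H]2C[C@@H](N1C(OC(C)(C)C)=O)[C@@H](C2)Oc1c(c(ncn1)O[c:5]1c(nc[cH:1][cH:3]1)C)C.[C:4](F)(F)F>>C(C)(OC(N1C[C@H]2C[C@@H]1[C@H](Oc1c(C)c(ncn1)O[C:5]1C(C)=NC=[CH:1][C@@H:3]1[C:4](F)(F)F)C2)=O)(C)C`.

The change drawn is an addition of a small carbon radical to a carbon of a six-membered aromatic ring.

Which atoms take part? C4 is the carbon of the trifluoromethyl radical. C3 is a ring carbon of the pyridine ring and bears hydrogen. C5, next to it, bears the oxygen that links this ring to the pyrimidine ring. C1 is the ring carbon on the other side of C3. C3-C4 is the one bond drawn as forming, and nothing is drawn as breaking. In the product C3 carries hydrogen and the trifluoromethyl group, and C5 is drawn as the radical carbon. There C3-C5 and C1-C3 each drop to a single bond.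

What barrier should such an attack have? The forecaster thought that the radical would be highly reactive and strongly electron-seeking. It expected the ring nitrogen to slow attack at the position para to it. It expected the oxygen on C5 to donate density toward the developing radical. The methyl group should give slight further help. The forecaster judged that the pyrimidine ring would temper that donation. These effects should largely offset one another.

How long should the forming bond be at the saddle point? The forecaster reasoned that the strong new carbon-carbon bond should outweigh the loss of the aromatic ring. It expected an early transition state with a long forming bond.

How high is the barrier in the calculation? Counting starts at the isolated molecules, with gas-phase electronic energy. The source of energies and coordinates is OrbMol v2, a neural network potential. For this step the computation shows a 4.0 kcal/mol barrier. The blind guess of 4.0 kcal/mol for the barrier was right to the printed digit. The path was followed from one initial conformer.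

What of the two sides as a whole? Next comes a reaction energy of -22.6 kcal/mol between the separate, relaxed molecules of both sides.

What happens to the two ring bonds at C3? The ring shows C3-C5 measuring 1.38 Å at the reactant end and C1-C3 measuring 1.39 Å at the reactant end of the path. Beside them stand C3-C5 measuring 1.40 Å at the saddle point and C1-C3 measuring 1.41 Å in the transition structure. Then come C3-C5 measuring 1.49 Å at the product end and C1-C3 measuring 1.49 Å at the end of the path.

And the new bond? The computed structures show C3-C4 of length 1.53 Å in the path's last minimum and C3-C4 measuring 2.15 Å at the saddle. The guess of 2.30 Å for C3-C4 turned out 0.15 Å too long. The potential aims to copy ωB97M-V in def2-TZVPD. The energy of the separated reactants was raised by four tenths of a kcal/mol, to agree with DFT on related steps.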